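`C/[CH:6]=[C:1](\[C:8](N)=C/O)[NH2:7]`

Look at the three atoms C1, C6 and C8, which at the saddle point form a ring of three atoms; every bond that changes in this step touches that small ring. You start from `C/[CH:6]=[C:1](\[C:8](N)=C/O)[NH2:7]` and you end at `C[CH:6](/[C:8](N)=C\O)[C-:1]=[NH2+:7]`. What can you read off the two drawings? In the reactant, C8 carries an amino group and the hydroxy-bearing alkene carbon, and it is bonded to C1. C1 also holds the amino nitrogen N7 and a double bond to C6, and C6 carries the methyl group. In the product, C8 is attached to C6. So C8-C1 breaks and C8-C6 forms: the whole group on C8 moves from one carbon to its neighbour. C1-C6 drops to a single bond, and C1-N7 rises to a double bond. What is left at C1? It has only two neighbours now and is drawn with a negative formal charge, while N7 is drawn with a positive one.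

Now you come to the questions that the drawings leave open. How high is the climb to that three-membered arrangement? How much does the answer move when the energy is evaluated at another level on the same set of structures? Before any energy you need the convention, which is this: unless something else is named, an energy here is an electronic energy at B3LYP-D3(BJ)/def2-SVP in the gas phase, and a barrier is counted from the minimum at the reactant end of the path.

The saddle point and the minima on both sides were optimised at B3LYP-D3(BJ)/def2-SVP, and the other two levels are single points on those structures. For the climb the calculation gives the following: keeping the structures of the saddle point and of the minima on both sides as B3LYP-D3(BJ)/def2-SVP gave them, the barrier in electronic energy above the minimum at the reactant end of the path in the gas phase is 63.5 kcal/mol at B3LYP-D3(BJ)/def2-SVP, 65.5 kcal/mol at M06-2X/def2-TZVP and 64.3 kcal/mol at ωB97M-V/def2-TZVP.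

What lies at the product end? At the geometry's own level the calculation gives a reaction energy of 30.5 kcal/mol in electronic energy between the minima at the two ends of the path at B3LYP-D3(BJ)/def2-SVP in the gas phase. Next you find a reaction energy of 32.1 kcal/mol in electronic energy between the minima at the two ends of the path at M06-2X/def2-TZVP//B3LYP-D3(BJ)/def2-SVP in the gas phase. Then comes a reaction energy of 29.7 kcal/mol in electronic energy between the minima at the two ends of the path at ωB97M-V/def2-TZVP//B3LYP-D3(BJ)/def2-SVP in the gas phase.

Which way does each of the other levels move the barrier? Taking them in the same order, set against B3LYP-D3(BJ)/def2-SVP, M06-2X/def2-TZVP//B3LYP-D3(BJ)/def2-SVP raises the barrier, counted from the minimum at the reactant end of the path, by 2.0 kcal/mol, both in electronic energy in the gas phase. For the remaining level, set against B3LYP-D3(BJ)/def2-SVP, ωB97M-V/def2-TZVP//B3LYP-D3(BJ)/def2-SVP moves the barrier, counted from the minimum at the reactant end of the path, by 0.8 kcal/mol, which counts as about the same, both in electronic energy in the gas phase.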